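Take the step `O=C1CC[N+:6](=[CH2:5])[N-:3]1.CC(C)[C:8]#[C:9]C>>CC(C)[C:8]1=[C:9](C)[CH2:5][N:6]2CCC(=O)[N:3]21` and name the bonds it has to make. C5-C9 forms, and N3-C8 forms. C5-N6 drops to a single bond, and C9-C8 is drawn triple on the left and double on the right. Look at the atoms involved: C5 is the methylene end on the positive nitrogen N6, N3 carries the negative charge, C8 bears the isopropyl group and C9 bears the methyl group. The product has a new five-membered ring. The step drawn here, read from left to right, is a 1,3-dipolar cycloaddition of an azomethine imine to an alkyne.

How high is the barrier of this step? Where do you start the count, and does the number stay put when you change the method or the surroundings? Those are our questions for today.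

Unless something else is named, barriers are counted from the separated molecules and given in electronic energy, in the gas phase, at ωB97M-V/def2-TZVP//B3LYP-D3(BJ)/def2-SVP. What do you get? The saddle point has a 10.2 kcal/mol barrier above the separated molecules, in electronic energy at ωB97M-V/def2-TZVP//B3LYP-D3(BJ)/def2-SVP in the gas phase.

Is there a second starting point? Yes: the two partners also form a complex, a minimum of its own. Start the count there and you have a 17.7 kcal/mol barrier above the complex of the two partners, in electronic energy at ωB97M-V/def2-TZVP//B3LYP-D3(BJ)/def2-SVP in the gas phase. Now go to the level on which the geometries were optimised and compare the two zeros again. Counted from the complex of the two partners the barrier in electronic energy at B3LYP-D3(BJ)/def2-SVP in the gas phase is 9.5 kcal/mol higher than counted from the separated molecules. The depth of the complex is no sharp number here: in a double-zeta basis close partners borrow each other's basis functions, and that lowers both the complex and the transition state by a few kcal/mol against the separated molecules.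

Next, hold the geometries still and swap the method alone. What does each method give? With the saddle point and the minima on both sides kept as optimised at B3LYP-D3(BJ)/def2-SVP, the barrier in electronic energy above the separated molecules in the gas phase comes to 5.2 kcal/mol at B3LYP-D3(BJ)/def2-SVP, 10.0 kcal/mol at B3LYP-D3(BJ)/def2-TZVP, 7.2 kcal/mol at M06-2X/6-31G(d), 8.3 kcal/mol at PBE0-D3(BJ)/def2-TZVP and 10.2 kcal/mol at ωB97M-V/def2-TZVP. Now measure each one against the geometry's own level, one at a time. With B3LYP-D3(BJ)/def2-SVP as the reference, B3LYP-D3(BJ)/def2-TZVP//B3LYP-D3(BJ)/def2-SVP gives a barrier, counted from the separated molecules, that is 4.8 kcal/mol higher, in electronic energy in the gas phase. For the second comparison, with B3LYP-D3(BJ)/def2-SVP as the reference, M06-2X/6-31G(d)//B3LYP-D3(BJ)/def2-SVP gives a barrier, counted from the separated molecules, that is 2.0 kcal/mol higher, in electronic energy in the gas phase. And for the third, with B3LYP-D3(BJ)/def2-SVP as the reference, PBE0-D3(BJ)/def2-TZVP//B3LYP-D3(BJ)/def2-SVP gives a barrier, counted from the separated molecules, that is 3.1 kcal/mol higher, in electronic energy in the gas phase.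

What about the surroundings? Take one solvent in two continuum models, then a second solvent in the same way. The barrier, counted from the separated molecules, rises by 5.5 kcal/mol on the way from the gas phase into a conductor-like polarizable continuum model of acetonitrile, at B3LYP-D3(BJ)/def2-SVP, in electronic energy. With the other model of that solvent, the barrier, counted from the separated molecules, rises by 5.5 kcal/mol on the way from the gas phase into the SMD (solvation model based on density) continuum model of acetonitrile, at B3LYP-D3(BJ)/def2-SVP, in electronic energy. Switch the solvent, and the barrier, counted from the separated molecules, rises by 2.9 kcal/mol on the way from the gas phase into a conductor-like polarizable continuum model of toluene, at B3LYP-D3(BJ)/def2-SVP, in electronic energy. In its second model, the barrier, counted from the separated molecules, rises by 3.1 kcal/mol on the way from the gas phase into the SMD (solvation model based on density) continuum model of toluene, at B3LYP-D3(BJ)/def2-SVP, in electronic energy.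

Where does the step lead you? The step shows a -48.9 kcal/mol reaction energy between the minima at the two ends of the path, in electronic energy at B3LYP-D3(BJ)/def2-SVP in the gas phase. The calculation finds a -48.9 kcal/mol reaction energy between the minima at the two ends of the path, in electronic energy at ωB97M-V/def2-TZVP//B3LYP-D3(BJ)/def2-SVP in the gas phase.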